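`CC(C)(C)O[C:3]([O:8][CH2:7][CH:9]=[CH2:6])=[CH2:2]`

What does the group on C3 do to the barrier of this rearrangement, and what differs at its transition state?

The tert-butoxy member is drawn as `CC(C)(C)O[C:3]([O:8][CH2:7][CH:9]=[CH2:6])=[CH2:2]>>CC(C)(C)O[C:3](=[O:8])[CH2:2][CH2:6][CH:9]=[CH2:7]`, the 4-nitrophenyl member as `O=[N+]([O-])c1ccc([C:3]([O:8][CH2:7][CH:9]=[CH2:6])=[CH2:2])cc1>>O=[N+]([O-])c1ccc([C:3](=[O:8])[CH2:2][CH2:6][CH:9]=[CH2:7])cc1`. In both reactants C3 is bonded to O8 and doubly bonded to the methylene end C2, and O8 carries the allyl chain C7, C9, C6. C2-C6 forms and O8-C7 breaks, while C3-O8 rises to a double bond, C2-C3 drops to a single bond, C7-C9 rises to a double bond and C9-C6 drops to a single bond. These six atoms make up the ring of reacting atoms, and it has the chair shape in both members. The one change is the group on C3: a tert-butoxy group in one member and a 4-nitrophenyl ring in the other. C3 stands in neither the forming nor the breaking bond, and it sits next to C2 and O8, the atoms that do.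

The forecaster reasoned that C3 would take on partial positive character at the transition state. It expected the tert-butoxy oxygen to feed a lone pair into the developing carbonyl and spread that charge. The 4-nitrophenyl ring should work against the same charge, and it should give up part of its conjugation with the vinyl double bond. The forecaster concluded that the tert-butoxy member would have the lower barrier, and it guessed the size of the gap as well.

For the energies, the level is ωB97M-V/def2-TZVP//B3LYP-D3(BJ)/def2-SVP in the gas phase, the energies are given in electronic energy and a barrier is counted from the reactant at its lowest located minimum, unless something else is named. The blind forecast that the tert-butoxy member would have the lower barrier holds: the barrier in electronic energy above the reactant at its lowest located minimum at ωB97M-V/def2-TZVP//B3LYP-D3(BJ)/def2-SVP in the gas phase for the 4-nitrophenyl member, 29.4 kcal/mol, is higher than that for the tert-butoxy member, 24.5 kcal/mol. On the size of the gap, the blind forecast of 4.0 kcal/mol for the gap by which the tert-butoxy member would lie below the other, both barriers taken in electronic energy above the reactant at its lowest located minimum at ωB97M-V/def2-TZVP//B3LYP-D3(BJ)/def2-SVP in the gas phase, came out 0.9 kcal/mol too small, which counts as a hit. In the calculation, the barrier in electronic energy above the reactant at its lowest located minimum at ωB97M-V/def2-TZVP//B3LYP-D3(BJ)/def2-SVP in the gas phase of the tert-butoxy member lies 4.9 kcal/mol below that of the 4-nitrophenyl member.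

Now to each transition state. C2 stands next to the varied group, and the bond to ask about next is C2-C6. In the optimised structures, C2-C6 at the transition state of the tert-butoxy member, 2.43 Å, is longer than that bond at the transition state of the 4-nitrophenyl member, 2.30 Å. By bond order is meant the Wiberg bond order in the IAO basis, at B3LYP-D3(BJ)/def2-SVP. On that measure, the share of its change in bond order that C2-C6 has made at the transition state of the 4-nitrophenyl member, 33%, is larger than that at the transition state of the tert-butoxy member, 27%.

O8 also stands next to C3, and the bond to ask about there is O8-C7. The two members are about the same in the O8-C7 distance and the share of its change in bond order that O8-C7 has made, all at the transition state. Within the tert-butoxy member, at the transition state of the tert-butoxy member, C2-C6 is less advanced than O8-C7.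

The step ends at `C=CCCC(=O)OC(C)(C)C` for the tert-butoxy member and at `C=CCCC(=O)c1ccc([N+](=O)[O-])cc1` for the 4-nitrophenyl member, an ester in one case and a ketone in the other. Between reactant and product, the reaction energy in electronic energy between the reactant and the product, each at its lowest located minimum at ωB97M-V/def2-TZVP//B3LYP-D3(BJ)/def2-SVP in the gas phase for the tert-butoxy member, -36.4 kcal/mol, is lower than that for the 4-nitrophenyl member, -19.7 kcal/mol.

Does the C2-C6 distance at the transition state go along with the barrier in this pair?

In this pair the lower barrier in electronic energy above the reactant at its lowest located minimum at ωB97M-V/def2-TZVP//B3LYP-D3(BJ)/def2-SVP in the gas phase goes with the longer C2-C6 distance at the transition state.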